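`C[C@H](Cc1ccccc1)[c:1]1[n:9][s:8][c:7](=O)[o:2]1`

Bonds to track: C1-O2 and S8-C7, the two that break in `C[C@H](Cc1ccccc1)[c:1]1[n:9][s:8][c:7](=O)[o:2]1>>C[C@H](Cc1ccccc1)[C:1]#[N+:9][S-:8].O=[C:7]=[O:2]`.

As drawn, from left to right, this step is a loss of carbon dioxide from a 1,3,4-oxathiazol-2-one to a nitrile sulfide.

Left side, one molecule, `C[C@H](Cc1ccccc1)[c:1]1[n:9][s:8][c:7](=O)[o:2]1`: a five-membered ring of two carbons, a nitrogen, a sulfur and an oxygen, with one side chain and one exocyclic carbonyl oxygen. By label, C1 is bonded to N9 and O2, N9 to S8, S8 to C7, and C7 to O2. C7 is the carbonyl carbon, the one carrying the exocyclic oxygen, and it sits between S8 and O2 in the ring. C1 carries the side chain: a stereocentre bearing a methyl group, a hydrogen and a benzyl group.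

Cutting C1-O2 and S8-C7 splits the ring into two fragments, C1, N9 and S8 in one, C7 and O2 in the other. The drawing marks no bond that forms: no pair of atoms is newly joined on the product side.

Right side, two molecules. One is the nitrile sulfide, `C[C@@H]([C:1]#[N+:9][S-:8])Cc1ccccc1`, an open chain running from the side chain through C1 and N9 to S8. S8 ends that chain, bonded to N9 alone. N9 has a formal plus charge and S8 a formal minus charge, and the molecule is neutral overall. C1-N9 is a ring bond on the left and a triple bond on the right. The other molecule is carbon dioxide, `O=[C:7]=[O:2]`, with C7 in the middle and the old carbonyl oxygen on one end. C7-O2 rises to a double bond.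

Each reaction energy is taken between the separate, relaxed molecules of the two sides; the geometries come from B3LYP-D3(BJ)/def2-SVP and stay the same at both levels; electronic energies in the gas phase are used throughout. This step's reaction energy is 16.1 kcal/mol at B3LYP-D3(BJ)/def2-SVP and 13.0 kcal/mol at B3LYP-D3(BJ)/def2-TZVP; the shift is -3.1 kcal/mol. In this class, with 261 steps counted, the shift has a median of -2.9 kcal/mol, eight of ten from -3.2 kcal/mol to -2.2 kcal/mol; this step is among those counted and lies inside that span. On a further step of the class, the estimate of the reaction energy at B3LYP-D3(BJ)/def2-TZVP is the value at B3LYP-D3(BJ)/def2-SVP less 2.9 kcal/mol, usually to within 0.7 kcal/mol, as far as that span reaches from the median; it is the shift's spread that the margin measures: how near either level comes to the true value is another matter. On this step: 16.1 kcal/mol less 2.9 kcal/mol gives 13.2 kcal/mol, where B3LYP-D3(BJ)/def2-TZVP gives 13.0 kcal/mol; the difference, 0.2 kcal/mol, is inside the margin.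

How often such an estimate holds was counted on some computed cases of the class; for further cases it may hold less often.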